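`F[C:9]F.CCC(=O)[C:8](C)=[CH2:4]>>CCC(=O)[C@:8]1(C)[C:9](F)(F)[CH2:4]1`

`F[C:9]F.CCC[C:8](C)=[CH2:4]>>CCC[C@@:8]1(C)[C:9](F)(F)[CH2:4]1`

The pair shown is made of two reactions of a single class: from left to right as drawn, an addition of a singlet carbene to an alkene (cyclopropanation) each time.

Same in both reactions: the left-hand side is two separate molecules, difluorocarbene, whose C9 carries the two fluorines, and an alkene with a C4-C8 double bond, C4 being a methylene end and C8 bearing a methyl group. The right-hand side is one molecule, a cyclopropane. Its ring atoms are C4, C8 and C9, with both fluorines now on C9. The right-hand side has two bonds that the left-hand side lacks, C9-C4 and C9-C8, in both members. C4-C8 drops to a single bond and remains as a side of the ring, so no bond is gone outright.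

Now the one change: the group on C8. In the propanoyl member it is a propanoyl group, attached to C8 through its carbonyl carbon, with the carbonyl oxygen and an ethyl chain on that carbon. In the propyl member it is a propyl group, attached to C8 through a methylene carbon, with the rest of the chain beyond it. Either way the group sits directly on C8, one of the atoms whose bonds change: at an alkene carbon on the left-hand side, at a ring carbon on the right-hand side.

The same structures, optimised at B3LYP-D3(BJ)/def2-SVP, are used for both kinds of energy, and the harmonic frequencies come from that level; only the kind of energy changes; level and medium stay B3LYP-D3(BJ)/def2-SVP and the gas phase; right-hand side less left-hand side, taken between the separate, relaxed molecules of the two sides: that is either member's reaction energy; a difference of 1.0 kcal/mol or less is too close to call; above that, the lower reaction energy is the more negative or less positive one; free energy is meant at 298.15 K, with each molecule as an ideal gas at 1 atm; both reactions join two molecules into one; the entropy lost with the free motion of two molecules enters only the free energy, with a plus sign.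

In electronic energy, -54.2 kcal/mol is computed as the reaction energy of the propanoyl member, -55.9 kcal/mol as that of the propyl member, so that the propyl member lies 1.7 kcal/mol lower.

Taken in free energy, the reaction energy is -37.7 kcal/mol in the propanoyl member's case and -39.4 kcal/mol in the propyl member's: the propyl member is lower in reaction energy by 1.7 kcal/mol.

Run the propyl member's reaction forwards and the propanoyl member's backwards, on paper: the energy of that exchange is the propyl member's reaction energy less the propanoyl member's.

The propanoyl member's reaction energy shifts by +16.5 kcal/mol between electronic energy and free energy; the propyl member's shifts by +16.5 kcal/mol: the difference stays at -1.7 kcal/mol, the same to the tenth.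

For this class the count runs over 106 pairs, which draw on 78 reactions: signs aside, the median is 16.6 kcal/mol for a reaction energy's shift and 0.3 kcal/mol for a difference's change, and 0.6 kcal/mol bounds the change in eight pairs out of ten; a lower member can be named in electronic energy in 65 pairs: in free energy the same member is lower in 59, the other in none, and the call is too close in 6; this pair is part of that count.

For one more pair from the class, the difference in free energy can be put equal to the one in electronic energy, a rule that is off by 0.6 kcal/mol or less eight times out of ten; in 59 of the 65 ranked pairs the lower member stays the same; the 0.3 kcal/mol of a difference compares with 16.6 kcal/mol for a reaction energy on its own: at least double; whether the harmonic treatment is right in itself, these counts do not say.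

In this pair the difference is the same to the tenth at both settings, within the rule's 0.6 kcal/mol; and the propyl member keeps the lower reaction energy from electronic energy to free energy.

How often such an estimate holds was counted on some computed cases of the class; for further cases it may hold less often.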